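The step as drawn is `Clc1ccc(-[c:8]2nc[cH:4][n:7][n:2]2)cc1.CCO[C:5]#[CH:6]>>CCO[c:5]1[c:8](-c2ccc(Cl)cc2)nc[cH:4][cH:6]1.[N:7]#[N:2]`. The first reactant has a six-membered ring with three nitrogens. C8 of that ring carries the chlorophenyl group and stands between N2 and another ring nitrogen. C4 carries a hydrogen and stands between N7 and a ring carbon that also bears hydrogen. The alkyne has two different ends: C5 carries the ethoxy group and C6 carries a hydrogen.

Which bonds have to change to get from one side to the other? Two bonds form between the molecules: C8-C5 forms and C4-C6 forms. Two bonds of the ring break: C8-N2 breaks and N7-C4 breaks. N2 and N7 stay joined to each other and leave as a molecule of their own. The remaining atoms make up the product ring. That ring is six-membered and has one nitrogen. The ethoxy group and the chlorophenyl group end up on neighbouring ring atoms, C5 and C8.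

Does the path stop anywhere between these two ends?

As drawn, from left to right, this step is a Diels-Alder reaction of a triazine or pyridazine with an alkyne in which dinitrogen leaves in the same kinetic step. From the saddle point the path followed at this level leads down to the aromatic ring and dinitrogen and passes the bicyclic adduct's geometry without stopping at a minimum.

How high, then, is the saddle point on the way? To answer with a number, read every energy as electronic energy at ωB97M-V/def2-TZVP on geometries from B3LYP-D3(BJ)/def2-SVP in the gas phase unless the sentence names something else, and every barrier as measured from the separated molecules. The calculation puts the step at a barrier of 23.8 kcal/mol above the separated molecules, in electronic energy at ωB97M-V/def2-TZVP//B3LYP-D3(BJ)/def2-SVP in the gas phase.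

Is that the only figure for this saddle point? Keep the geometries and exchange the method for the energy. Side by side, the barrier in electronic energy above the separated molecules in the gas phase, always with the saddle point and the minima on both sides as optimised at B3LYP-D3(BJ)/def2-SVP, comes to 18.4 kcal/mol at B3LYP-D3(BJ)/def2-SVP, 22.7 kcal/mol at M06-2X/6-311+G(d,p), 24.9 kcal/mol at M06-2X/def2-TZVP and 23.8 kcal/mol at ωB97M-V/def2-TZVP.

How far do two of these results stand from the level of the geometries? In one case, going from B3LYP-D3(BJ)/def2-SVP to M06-2X/6-311+G(d,p)//B3LYP-D3(BJ)/def2-SVP, in electronic energy in the gas phase, raises the barrier, counted from the separated molecules, by 4.3 kcal/mol. In the other, going from B3LYP-D3(BJ)/def2-SVP to M06-2X/def2-TZVP//B3LYP-D3(BJ)/def2-SVP, in electronic energy in the gas phase, raises the barrier, counted from the separated molecules, by 6.5 kcal/mol.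

Where does the step lead once the ring has closed and the nitrogen pair has left?

The path has a reaction energy of -100.1 kcal/mol between the minima at the two ends of the path, in electronic energy at ωB97M-V/def2-TZVP//B3LYP-D3(BJ)/def2-SVP in the gas phase. The step shows a reaction energy of -97.0 kcal/mol between the minima at the two ends of the path, in electronic energy at B3LYP-D3(BJ)/def2-SVP in the gas phase.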